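`COC(OC)[C:5]1([C:1](=O)[N:7]=[N+:2]=[N-:8])CC1`

C5 is a carbon of a three-membered ring, with two ring methylene groups as neighbours, and it bears two further groups: a dimethoxymethyl group and the carbonyl carbon C1. C1 carries its oxygen and N7, and N7 starts an azide chain that runs on through N2, with its formal positive charge, to N8, with its formal negative charge. The reaction as drawn is `COC(OC)[C:5]1([C:1](=O)[N:7]=[N+:2]=[N-:8])CC1>>COC(OC)[C:5]1([N:7]=[C:1]=O)CC1.[N:2]#[N:8]`. As drawn, from left to right, this step is a Curtius rearrangement.

Which bonds must break? Two: C5-C1 breaks, which takes C5 off the carbonyl carbon, and N7-N2 breaks, which parts N7 from the two outer nitrogens of the chain.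

Which bond forms? One: C5-N7 forms, and the ring carbon C5 is bound to nitrogen where it was bound to carbon.

What happens between atoms that stay bonded to each other? C1-N7, single in the reactant as drawn, rises to a double bond. N2-N8, drawn double in the reactant, is drawn triple on the product side.

Which parts of the molecule stand outside these changes? The three-membered ring, the dimethoxymethyl group with its two methoxy groups, and the carbon-oxygen double bond at C1: none of their bonds is among those that change.

What is new in the products? `COC(OC)[C:5]1([N:7]=[C:1]=O)CC1` carries an isocyanate group on C5, and N2 and N8 leave as dinitrogen, `N#N`.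

Gas phase, electronic energies, barriers from the reactant at its lowest located minimum; the geometries come from B3LYP-D3(BJ)/def2-SVP. From B3LYP-D3(BJ)/def2-SVP to B3LYP-D3(BJ)/def2-TZVP this step's barrier goes from 38.0 kcal/mol to 32.9 kcal/mol: by -5.1 kcal/mol. Its class, 211 steps computed alike, has a median of -5.7 kcal/mol for that change, with eight of ten from -6.8 kcal/mol to -5.2 kcal/mol: this step lies over the upper end of that span. Add the class's median to a barrier at B3LYP-D3(BJ)/def2-SVP: in eight of ten or more of these steps the sum lay within 1.1 kcal/mol of the barrier at B3LYP-D3(BJ)/def2-TZVP; on a next step of the class allow for as much. On this step itself 38.0 kcal/mol with the median added gives 32.3 kcal/mol, 0.6 kcal/mol from the 32.9 kcal/mol at B3LYP-D3(BJ)/def2-TZVP: within that allowance; that allowance is the span's longer side: a step can lie beyond the nearer end of the span and within the allowance; with nothing added the two barriers lie 5.1 kcal/mol apart; this step is one of the 211 steps counted.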